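`N[C@@H:3](O)[O:4][CH:2]=O>>N[C:3](O)=[O:4].O=[CH2:2]`

As drawn, one carbon carries an amino group, a hydroxyl group, a hydrogen and the oxygen of a formate ester. The hydrogen passes to the formyl carbon and the ester oxygen stays with the carbon that it left: C2-H3 forms, C3-H3 breaks, C2-O4 breaks. The products are a carbamic acid and formaldehyde, and the reacting atoms form a ring of four atoms at the transition state.

For the two product molecules, at the product end of the path the product molecules lie side by side in one complex.

Reactant end of the path, transition state, product end: in that order, the Wiberg orders (IAO basis, at B3LYP-D3(BJ)/def2-SVP) of the bonds that change: C2-H3 0.00, 0.44, 0.90; C3-H3 0.91, 0.36, 0.00; C2-O4 1.14, 0.65, 0.02; C3-O4 0.82, 1.08, 1.63.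

C3-H3 is the bond from the substituted carbon to its only hydrogen, and C2-O4 is the ester link between the formyl carbon and the bridging oxygen. In the calculation, of the bonds that form or break, C3-H3, which breaks, has come furthest at the transition state, 60% of its change in bond order, and C2-O4, which breaks, least, 44%.

C3-H3 makes up 58% of the stretching of the three forming and breaking bonds in the transition state's imaginary mode (1134i cm-1): the largest share.

In e, and once more in the order reactant end of the path, transition state, product end, the named atoms bear these IAO charges, at B3LYP-D3(BJ)/def2-SVP: H3 0.09, -0.01, 0.14; C3 0.38, 0.54, 0.59; O4 -0.36, -0.47, -0.54; C2 0.40, 0.29, 0.14.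

H3 is the migrating hydrogen, held by C3 on one side of the arrow and by the formyl carbon C2 on the other. By the computed charges, of the three places it is at the transition state that H3 is most negative: by 0.10 e against the reactant end of the path, by 0.15 e against the product end.

C3 is the carbon that bears the amino and hydroxyl groups throughout and becomes the carbonyl carbon of the carbamic acid. For this atom, on the way to the transition state C3 has become more positive by 0.16 e: the largest such shift among the named atoms.

Reactant end of the path, transition state, product end: in that order, the sum of the Wiberg orders of the changing bonds that end at one atom: H3 (C2-H3 and C3-H3): 0.91, 0.80, 0.90, the transition state's the lowest of the three; C3 (C3-H3 and C3-O4): 1.73, 1.44, 1.63, the transition state's the lowest of the three.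

Of every 100 named atoms, in the steps computed for this set as this one was, that have two or more changing bonds and are more negative at the transition state than at either end of the path, the sum of these bonds' orders is lowest at the transition state, by 0.10 or more against both ends, in 95, neither lowest nor highest by that much in 5, and highest in 0; H3 is one of the 95 with the lowest sum at the transition state.

For the transfer of H3 across the ring of four atoms the calculation gives a 54.7 kcal/mol barrier in electronic energy above the minimum at the reactant end of the path at ωB97M-V/def2-TZVP//B3LYP-D3(BJ)/def2-SVP in the gas phase.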